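Student: If I swap the hydroxy group on a methylfuran for an amino group, what does that do to the barrier for closing the ring across its oxygen?

Tutor: Begin with the drawings. The hydroxy member starts from `C[c:7]1[cH:6][cH:1]o[c:9]1O` and the amino member from `C[c:7]1[cH:6][cH:1]o[c:9]1N`. Each is a five-membered ring holding one oxygen, and that oxygen is flanked by C9 and C1. C9 carries the group that is varied, C7 next to it carries a methyl group, and C6 and C1 carry hydrogen only. In the step, written for the hydroxy member as `C[c:7]1[c:9](O)o[cH:1][cH:6]1>>C[C:7]1=[CH:6][CH:1]2O[C:9]21O`, C9-C1 forms. The varied group therefore sits directly on an atom that gains a bond, and in the product that atom is bonded to the ring oxygen, the substituent, C7 and C1.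

A forecaster who saw only the structures expected both barriers to be high. The forecaster reasoned that the lone pair of the substituent would help only mildly in the reactant. It reasoned that C9 would become a saturated carbon bearing two heteroatoms on the way to the product, and that the lone pair could then support whatever positive character might build there. Nitrogen was thought to be the stronger lone-pair donor. The forecaster concluded that the amino member would reach its transition state more easily, by a clear margin.

Before any energy, a word on conventions: unless something else is named, an energy here is an electronic energy at ωB97M-V/def2-TZVP on geometries from B3LYP-D3(BJ)/def2-SVP in the gas phase, and a barrier is counted from the minimum at the reactant end of the path. On the direction, the blind forecast that the amino member would have the lower barrier holds: the barrier in electronic energy above the minimum at the reactant end of the path at ωB97M-V/def2-TZVP//B3LYP-D3(BJ)/def2-SVP in the gas phase for the hydroxy member, 91.1 kcal/mol, is higher than that for the amino member, 88.3 kcal/mol. Stated as a difference, the barrier in electronic energy above the minimum at the reactant end of the path at ωB97M-V/def2-TZVP//B3LYP-D3(BJ)/def2-SVP in the gas phase of the hydroxy member lies 2.8 kcal/mol above that of the amino member. The blind forecast of 3.0 kcal/mol for the gap by which the amino member would lie below the other, both barriers taken in electronic energy above the minimum at the reactant end of the path at ωB97M-V/def2-TZVP//B3LYP-D3(BJ)/def2-SVP in the gas phase, came out 0.2 kcal/mol too large, which counts as a hit.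

Now look at each transition state, beginning with the bond that ends on the substituted carbon. In the optimised saddle points, C9-C1 at the transition state of the hydroxy member, 1.91 Å, is longer than that bond at the transition state of the amino member, 1.86 Å. How far has that bond come? Here by bond order is meant the Wiberg bond order in the IAO basis, at B3LYP-D3(BJ)/def2-SVP. By that count, the share of its change in bond order that C9-C1 has made at the transition state of the amino member, 40%, and that at the transition state of the hydroxy member, 41%, are about the same. As to position along the path, the transition state of the hydroxy member is central, and the transition state of the amino member is early.

Next comes the question of where the step ends. For the two products, the reaction energy in electronic energy between the minima at the two ends of the path at ωB97M-V/def2-TZVP//B3LYP-D3(BJ)/def2-SVP in the gas phase for the amino member, 62.6 kcal/mol, is higher than that for the hydroxy member, 61.3 kcal/mol.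

One more pair of values lets you see the barriers on the geometries' own footing. The hydroxy compound shows a barrier for the hydroxy member of 94.0 kcal/mol in electronic energy above the minimum at the reactant end of the path at B3LYP-D3(BJ)/def2-SVP in the gas phase. Its amino counterpart has a barrier for the amino member of 90.3 kcal/mol in electronic energy above the minimum at the reactant end of the path at B3LYP-D3(BJ)/def2-SVP in the gas phase.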